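What sits at the reacting atoms? The reaction as drawn is `Cc1cc(c[c:5]c1N(C(=O)c1ncnc(NC(C)(C)C)c1)C[CH:9]=[CH2:2])O>>Oc1c[c:5]2[C@@H:9]([CH2:2])CN(C(c3cc(NC(C)(C)C)ncn3)=O)c2c(c1)C`. C5 is a carbon of the benzene ring that carries no hydrogen and bears the unpaired electron. One neighbour of C5 is the ring carbon bonded to the amide nitrogen, and beyond that carbon stands the ring carbon with the methyl group. The hydroxy group lies on the other side of the ring, two bonds along from C5. The nitrogen carries two further groups. One is a carbonyl joined to a pyrimidine ring with a tert-butylamino group. The other is the allyl group, whose methylene links the nitrogen to C9, with C9 double-bonded to the terminal carbon C2.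

Which bonds have to change? C9-C5 forms. C2-C9 falls to a single bond, and in the product C2 is a methylene carbon outside the new ring, bearing the unpaired electron. No bond is drawn as breaking. The step is a closure of a five-membered ring by an aryl radical on an allyl group.

What has to be known now? How near does C9 come to C5 at the saddle point, and how much has C2-C9 stretched there? The transition state has a C9-C5 distance of 2.29 Å at the transition state, and the product has C9-C5 at 1.52 Å at the path's end. For the other bond, the calculation lists C2-C9 at 1.32 Å at the path's start, C2-C9 at 1.35 Å in the transition state and C2-C9 at 1.48 Å at the path's product end.

How large is the barrier, and where does the step finish? In what comes next, the zero is the starting minimum, with gas-phase electronic energy. Both energies and geometries were computed with a neural network potential, OrbMol v2. The ring closure has a barrier that comes to 4.7 kcal/mol. The calculation assigns the step a -32.5 kcal/mol reaction energy from start to end of the path. The path began from one initial conformer. The potential mimics ωB97M-V in def2-TZVPD.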